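Student's question: "People quote one barrier for this step, so which number is it, and how many others are there?"

Look at the drawing first: `C/[CH:1]=[CH:10]\Br.Fc1c(F)c(F)c([C:3](=[O:8])[O:2][OH:9])c(F)c1F>>C[C@H:1]1[C@@H:10](Br)[O:9]1.Fc1c(F)c(F)c([C:3]([OH:8])=[O:2])c(F)c1F`. In `C/[CH:1]=[CH:10]\Br`, C1 carries a methyl group and C10 carries a bromine, and the two carbons share the double bond. In `[O:8]=[C:3]([O:2][OH:9])c1c(F)c(F)c(F)c(F)c1F`, the carbonyl carbon C3 sits on a ring with five fluorines and also carries the peroxide chain, with O2 bonded to C3 and H9 on the outer oxygen O9. The drawing asks for C1-O9 and C10-O9 to form, for O9-O2 and O9-H9 to break, and for H9-O8 to form.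

As drawn, from left to right, this step is an epoxidation of an alkene by a peracid (the Prilezhaev reaction).

The forecaster reasoned that the methyl group on C1 would speed the oxygen transfer. It reasoned that the bromine on C10 would slow the transfer and roughly cancel that benefit. The forecaster expected the five fluorines on the ring to lower the barrier relative to a simple alkyl peracid. For the overall energy, the forecaster reasoned that trading the weak oxygen-oxygen bond and the carbon-carbon pi bond for two strong carbon-oxygen bonds would make the step strongly exothermic. It thought the bromine would destabilize the product slightly.

Before any number, fix the frame: the setting, unless another is named: electronic energy, ωB97M-V/def2-TZVP//B3LYP-D3(BJ)/def2-SVP, the gas phase, with a barrier measured from the separated molecules. In that frame the calculation finds a barrier that comes to 23.1 kcal/mol in electronic energy above the separated molecules at ωB97M-V/def2-TZVP//B3LYP-D3(BJ)/def2-SVP in the gas phase. The blind forecast of 14.0 kcal/mol for the barrier in electronic energy above the separated molecules at ωB97M-V/def2-TZVP//B3LYP-D3(BJ)/def2-SVP in the gas phase lies 9.1 kcal/mol under the calculated value.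

Now change the kind of energy, one term at a time. Zero-point energy is the vibrational energy that a molecule keeps even at absolute zero. With that term included, the saddle point stands at a barrier that comes to 22.9 kcal/mol in electronic energy with zero-point energy above the separated molecules at ωB97M-V/def2-TZVP//B3LYP-D3(BJ)/def2-SVP in the gas phase. Enthalpy comes next, with a barrier that comes to 23.0 kcal/mol in enthalpy above the separated molecules at ωB97M-V/def2-TZVP//B3LYP-D3(BJ)/def2-SVP in the gas phase. Free energy brings a barrier that comes to 34.0 kcal/mol in free energy (harmonic, 1 atm) above the separated molecules at ωB97M-V/def2-TZVP//B3LYP-D3(BJ)/def2-SVP in the gas phase. The treatment of the low modes is the next choice, and it leads to a barrier that comes to 36.1 kcal/mol in free energy (low modes after Grimme, 1 atm) above the separated molecules at ωB97M-V/def2-TZVP//B3LYP-D3(BJ)/def2-SVP in the gas phase. The standard state is the final choice, and there we have a barrier that comes to 34.2 kcal/mol in free energy (low modes after Grimme, 1 M) above the separated molecules at ωB97M-V/def2-TZVP//B3LYP-D3(BJ)/def2-SVP in the gas phase.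

Now change the starting point of the count. The two partners can first settle into a complex, and that zero gives a barrier that comes to 29.8 kcal/mol in electronic energy above the complex of the two partners at ωB97M-V/def2-TZVP//B3LYP-D3(BJ)/def2-SVP in the gas phase. The same saddle point, seen from that complex, also has a barrier that comes to 29.1 kcal/mol in free energy (low modes after Grimme, 1 atm) above the complex of the two partners at ωB97M-V/def2-TZVP//B3LYP-D3(BJ)/def2-SVP in the gas phase.

How far apart do the two zeros lie? Counted from the complex of the two partners the barrier in electronic energy at B3LYP-D3(BJ)/def2-SVP in the gas phase is 10.3 kcal/mol higher than counted from the separated molecules. One caution: in a basis of this size each partner borrows the other's basis functions once the two are close, which lowers the complex and the transition state by a few kcal/mol against the separated molecules (basis-set superposition).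

Where does the step lead? The step shows a reaction energy that comes to -54.2 kcal/mol in electronic energy between the minima at the two ends of the path at ωB97M-V/def2-TZVP//B3LYP-D3(BJ)/def2-SVP in the gas phase. The geometry method shows a reaction energy that comes to -52.5 kcal/mol in electronic energy between the minima at the two ends of the path at B3LYP-D3(BJ)/def2-SVP in the gas phase. The calculation adds a reaction energy that comes to -51.9 kcal/mol in electronic energy between the separate, relaxed molecules of the two sides at ωB97M-V/def2-TZVP//B3LYP-D3(BJ)/def2-SVP in the gas phase. The blind forecast of -52.0 kcal/mol for the reaction energy in electronic energy between the separate, relaxed molecules of the two sides at ωB97M-V/def2-TZVP//B3LYP-D3(BJ)/def2-SVP in the gas phase lies 0.1 kcal/mol under the calculated value and counts as a hit.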